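The ring of atoms in which the bonds change belongs to the saddle point of this step: `CN[C:5](=[O:3])[N:8](OC)[CH3:1]>>CN/[C:5]([O:3][CH3:1])=[N:8]\OC`. A carbon-oxygen bond forms, a carbon-nitrogen bond breaks, a carbon-nitrogen single bond becomes a double bond and a carbon-oxygen double bond becomes a single bond: this step and the other members of its class, steps that start from one molecule, taken from two public data sets and computed anew, share this pattern of bonds. The class takes in which changing bonds share an atom and leaves out all else in a structure; in size the members go up to 10 non-hydrogen atoms.

Which atoms make up that ring? At the saddle point the reacting atoms C1, O3, C5 and N8 form a ring of four atoms.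

What does the starting molecule hold at these atoms? It is a urea, `CN[C:5](=[O:3])[N:8]([CH3:1])OC`. Its carbonyl carbon C5 bears the oxygen O3, which has no other neighbour, and two nitrogens: a methylamino nitrogen with one hydrogen, and N8. N8 carries no hydrogen; its three neighbours are C5, the oxygen of a methoxy group and C1, the carbon of a methyl group with three hydrogens.

Which bonds change? C1-N8 breaks and C1-O3 forms. In the same step C5-O3 drops to a single bond and N8-C5 rises to a double bond.

What is new in the product, `CN/[C:5](=[N:8]\OC)[O:3][CH3:1]`? C5 now carries a methoxy group built from O3 and C1, and a double bond to N8, whose only other neighbour is the oxygen of its own methoxy group.

The two barriers are taken from the minimum at the reactant end of the path; one level serves throughout, B3LYP-D3(BJ)/def2-SVP in the gas phase, for geometries and harmonic frequencies too; in this class one molecule passes through the saddle point. A barrier with zero-point energy is the electronic barrier plus the change in the energy that vibrations retain at absolute zero. In electronic energy the barrier is 75.2 kcal/mol, with zero-point energy 72.9 kcal/mol: this step's correction comes to -2.3 kcal/mol. Among 111 steps of this class the correction runs from -2.8 kcal/mol to -1.6 kcal/mol in four cases of five, with -2.5 kcal/mol as its median; the step told here lies inside that range. On a further step of the class take 2.5 kcal/mol off the electronic barrier and keep a margin of 0.9 kcal/mol: that held in at least four of five counted steps. What the median correction gives here, 72.7 kcal/mol, misses the computed 72.9 kcal/mol by 0.2 kcal/mol: inside the margin.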